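In `O[CH:6]=[O:7].N/[CH:9]=[CH:8]\N>>N[C@H:9]1[C@@H:6](O)[O:7][C@H:8]1N`, an amino group sits on each of the two alkene carbons, C8 and C9, each of which also carries one hydrogen, and the two amino groups are drawn on the same side of the double bond; the partner is formic acid, whose carbon C6 carries a hydroxyl group, one hydrogen and the doubly bonded oxygen O7. A carbon-carbon bond forms, a carbon-oxygen bond forms, a carbon-carbon double bond becomes a single bond and a carbon-oxygen double bond becomes a single bond: this step and the other members of its class, steps that start from two molecules, taken from a public data set and computed anew, share this pattern of bonds. The class takes in which changing bonds share an atom and leaves out all else in a structure; in size the members go up to 10 non-hydrogen atoms. The two molecules join at two pairs of atoms. The alkene carbon C9 bonds to the acid carbon C6, which bears the hydroxyl group, and the alkene carbon C8 bonds to the carbonyl oxygen O7. C9-C6 forms as a new carbon-carbon bond and C8-O7 forms as a new carbon-oxygen bond. In the same step, C8-C9 drops to a single bond and C6-O7 drops to a single bond. At the saddle point, C9, C6, O7 and C8 form a ring of four atoms. The product is an oxetane, a four-membered ring of three carbons and one oxygen. C6 now bears the hydroxyl group and one hydrogen, while C8 and C9 each bear an amino group and one hydrogen. The geometries come from B3LYP-D3(BJ)/def2-SVP; the barriers, electronic energies in the gas phase, count from the separated molecules. Between B3LYP/def2-SVP and B3LYP-D3(BJ)/def2-SVP this step's barrier moves by -4.7 kcal/mol: from 34.9 kcal/mol to 30.2 kcal/mol. For that change the class's median is -5.7 kcal/mol over 193 steps computed alike; eight of ten lie between -7.1 kcal/mol and -4.8 kcal/mol; this step lies over the upper end of that span. For a next step of this class computed alike, add the class's median to its barrier at B3LYP/def2-SVP and allow 1.4 kcal/mol either way for the barrier at B3LYP-D3(BJ)/def2-SVP: of the steps counted, eight of ten or more bear that out. If nothing is added, this step's barrier at B3LYP/def2-SVP is 4.7 kcal/mol off the one at B3LYP-D3(BJ)/def2-SVP; the sum with the median, 29.2 kcal/mol, is 1.0 kcal/mol off, within the allowance; the allowance is the longer of the span's two sides from the median, so a step beyond the end nearer the median can still lie within the allowance. This step is one of the 193 steps counted.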